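`CC(=O)[C:1]#[N+:9][N-:8]C.C[C:6]#[C:5]C(F)(F)F`

Two bonds have to form, C1-C5 and N8-C6, and nothing is drawn as broken outright: `CC(=O)[C:1]#[N+:9][N-:8]C.C[C:6]#[C:5]C(F)(F)F>>CC(=O)[c:1]1[n:9][n:8](C)[c:6](C)[c:5]1C(F)(F)F`. C1-N9 and C5-C6 are triple bonds in the reactants, and both end up inside the new ring. C1 carries the acetyl group, N8 and C6 each carry a methyl group, and C5 carries the trifluoromethyl group. The ring of the product has five atoms.

The step drawn here, read from left to right, is a 1,3-dipolar cycloaddition of a nitrile imine to an alkyne.

How high is the saddle point between these two ends? What follows is electronic energy at ωB97M-V/def2-TZVP on geometries from B3LYP-D3(BJ)/def2-SVP in the gas phase, with each barrier counted from the separated molecules, wherever nothing else is named. The calculation finds a 7.1 kcal/mol barrier in electronic energy above the separated molecules at ωB97M-V/def2-TZVP//B3LYP-D3(BJ)/def2-SVP in the gas phase.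

What becomes of that number as the kind of energy changes? Zero-point energy brings an 8.1 kcal/mol barrier in electronic energy with zero-point energy above the separated molecules at ωB97M-V/def2-TZVP//B3LYP-D3(BJ)/def2-SVP in the gas phase. Next in line stands a 7.5 kcal/mol barrier in enthalpy above the separated molecules at ωB97M-V/def2-TZVP//B3LYP-D3(BJ)/def2-SVP in the gas phase. Beside it, going from electronic energy to enthalpy at B3LYP-D3(BJ)/def2-SVP in the gas phase moves the barrier, counted from the separated molecules, by 0.4 kcal/mol: the two values count as about the same.

And the free energy? The free energy of activation is the difference in free energy between the transition state and the starting point, the quantity that enters a rate constant. The harmonic treatment gives a 21.4 kcal/mol barrier in free energy (harmonic, 1 atm) above the separated molecules at ωB97M-V/def2-TZVP//B3LYP-D3(BJ)/def2-SVP in the gas phase. In the same vein, going from electronic energy to free energy (harmonic, 1 atm) at B3LYP-D3(BJ)/def2-SVP in the gas phase raises the barrier, counted from the separated molecules, by 14.3 kcal/mol.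

What do the low modes do to this figure? Their treatment after Grimme gives a 21.7 kcal/mol barrier in free energy (low modes after Grimme, 1 atm) above the separated molecules at ωB97M-V/def2-TZVP//B3LYP-D3(BJ)/def2-SVP in the gas phase. Alongside it, going from electronic energy to free energy (low modes after Grimme, 1 atm) at B3LYP-D3(BJ)/def2-SVP in the gas phase raises the barrier, counted from the separated molecules, by 14.6 kcal/mol.

Which figures go with the other standard state? The harmonic treatment now gives a 19.5 kcal/mol barrier in free energy (harmonic, 1 M) above the separated molecules at ωB97M-V/def2-TZVP//B3LYP-D3(BJ)/def2-SVP in the gas phase. Here, going from electronic energy to free energy (harmonic, 1 M) at B3LYP-D3(BJ)/def2-SVP in the gas phase raises the barrier, counted from the separated molecules, by 12.4 kcal/mol. With the low modes after Grimme, the step has a 19.8 kcal/mol barrier in free energy (low modes after Grimme, 1 M) above the separated molecules at ωB97M-V/def2-TZVP//B3LYP-D3(BJ)/def2-SVP in the gas phase. For this last kind, going from electronic energy to free energy (low modes after Grimme, 1 M) at B3LYP-D3(BJ)/def2-SVP in the gas phase raises the barrier, counted from the separated molecules, by 12.7 kcal/mol.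

What do other levels make of the same structures? On the geometries optimised at B3LYP-D3(BJ)/def2-SVP, the saddle point's and those of the minima on both sides, the barrier in electronic energy above the separated molecules in the gas phase comes to 2.9 kcal/mol at B3LYP-D3(BJ)/def2-SVP, 9.6 kcal/mol at B3LYP/6-31G(d), 9.0 kcal/mol at M06-2X/def2-TZVP, 9.7 kcal/mol at ωB97X-D/def2-TZVP and 7.1 kcal/mol at ωB97M-V/def2-TZVP.

How does each of these stand against the level of the geometries? For the first, going from B3LYP-D3(BJ)/def2-SVP to B3LYP/6-31G(d)//B3LYP-D3(BJ)/def2-SVP, in electronic energy in the gas phase, raises the barrier, counted from the separated molecules, by 6.7 kcal/mol. For the second, going from B3LYP-D3(BJ)/def2-SVP to M06-2X/def2-TZVP//B3LYP-D3(BJ)/def2-SVP, in electronic energy in the gas phase, raises the barrier, counted from the separated molecules, by 6.1 kcal/mol. For the third, going from B3LYP-D3(BJ)/def2-SVP to ωB97X-D/def2-TZVP//B3LYP-D3(BJ)/def2-SVP, in electronic energy in the gas phase, raises the barrier, counted from the separated molecules, by 6.8 kcal/mol.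

Where does the step lead?

The path shows a reaction energy that comes to -103.4 kcal/mol in electronic energy between the minima at the two ends of the path at B3LYP-D3(BJ)/def2-SVP in the gas phase.

The step has a reaction energy that comes to -108.0 kcal/mol in electronic energy between the minima at the two ends of the path at ωB97M-V/def2-TZVP//B3LYP-D3(BJ)/def2-SVP in the gas phase.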